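Look at the two molecules before anything else. The first is `O=c1o[cH:4][cH:5][cH:9][c:7]1F`, a six-membered ring that holds one ring oxygen and a carbonyl carbon. C4 is bonded to that ring oxygen and carries a hydrogen. C7 is bonded to the carbonyl carbon and carries the fluorine. Between them lie C5 and C9, each with a hydrogen. The second molecule is `C[Si](C)(C)[C:8]#[CH:2]`. Here C8 bears the trimethylsilyl group, and C2 is the terminal carbon with its one hydrogen.

Which bonds have to change? Compare with the product `C[Si](C)(C)[C:8]1=[CH:2][C@:7]2(F)C(=O)O[C@H:4]1[CH:5]=[CH:9]2`. C7-C2 forms and C4-C8 forms. C9-C5 rises to a double bond, C4-C5 and C7-C9 drop to single bonds, and C8-C2 drops from a triple to a double bond. The lactone group remains as a bridge between C4 and C7 in the bicyclic product.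

What would you say with only these drawings in front of you? The forecaster reasoned that the ring would give up some of its own stabilisation on reacting. It thought that the silyl group would do little to activate the alkyne, so the climb was expected to be costly. The forecaster argued that fluorine and carbonyl should leave C7 poor in electrons, mistaking it for the electrophilic end of the diene, which in such a ring is C4; it also argued, probably wrongly, that the silyl group should leave C2 the richer end of the alkyne, though that is usually the carbon on silicon. It reasoned that this supposed pairing should let C7-C2 change before C4-C8, and that the silyl group should keep C8 away from C4 for longer. The forecaster judged that neither partner could support a charged or open-shell intermediate, so the path should run in one stage. The transition state was expected to be central.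

Now walk along the computed path. Two conventions come with us: energies are given in electronic energy at B3LYP-D3(BJ)/def2-SVP in the gas phase, unless something else is named, and a barrier is counted from the complex of the two partners. Also, bond orders are Wiberg bond orders in the IAO basis and charges are IAO charges.

Where do the four carbon atoms stand near the reactant end? In the calculation, 4% into the stretch of the path in which the bonds change, the electronic energy at B3LYP-D3(BJ)/def2-SVP in the gas phase stands at 11.8 kcal/mol above the complex of the two partners; C7-C2 is 2.54 Å long (bond order 0.06), C4-C8 is 2.67 Å long (0.06).

Keep your eye on the same two distances and move on toward the middle. There, 50% into that stretch the energy stands at 21.3 kcal/mol; C7-C2 is 2.08 Å long (bond order 0.44), C4-C8 is 2.17 Å long (0.43).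

How high is the top? The path passes over a 21.9 kcal/mol barrier in electronic energy above the complex of the two partners at B3LYP-D3(BJ)/def2-SVP in the gas phase. On the same geometries, the second method yields a 24.0 kcal/mol barrier in electronic energy above the complex of the two partners at ωB97M-V/def2-TZVP//B3LYP-D3(BJ)/def2-SVP in the gas phase. On the height, then: the blind forecast of 27.0 kcal/mol for the barrier in electronic energy above the complex of the two partners at B3LYP-D3(BJ)/def2-SVP in the gas phase lies 5.1 kcal/mol over the calculated value.

And where does the top lie? The transition state lies at 44% of the stretch of the path in which the bonds change. As for its position, the blind forecast that the transition state would be central does not hold: judged by how far the bond changes have come, the transition state is early.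

What about the sequence of the two new bonds? The forecast that C7-C2 would change before C4-C8 along the path does not hold: along the path C7-C2 and C4-C8 change together.

That leaves the shape of the path, and here the forecast that the path would run in one stage holds: the path runs in one stage.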